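Groups at the reacting atoms, read from `N[C:5]1=[N:2][C:8](=O)[C:1](O)(O)N1>>N[C:5]1([N:2]=[C:8]=O)N[C:1]1(O)O`: C1 carries two hydroxyl groups and a ring nitrogen with one hydrogen on it; C8, its neighbour, is a carbonyl carbon; N2 has no hydrogen and stands between C8 and C5; C5 carries an amino group and that same ring nitrogen. All of this belongs to one step, the rearrangement of a single molecule. Its class: steps of two public data sets, computed anew, in which bonds between the same elements form, break and change their order in the same pattern.

The reactant has one ring of five atoms: C5, N2, C8, C1 and the ring nitrogen. C5 is double-bonded to N2 and has three nitrogens on it. C1 has three single bonds to heteroatoms, and its fourth bond goes to C8. C8 has a double bond to its oxygen and single bonds to N2 and C1.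

One bond forms and one breaks: C1-C5 forms and C1-C8 breaks. C8-N2 rises to a double bond. C5-N2 drops to a single bond. No hydrogen changes its atom as drawn, and the two hydroxyl groups, the amino group and the carbonyl oxygen all stay where they were. At the saddle point the reacting atoms form a ring of four atoms.

New in the product is a three-membered ring of C1, C5 and the ring nitrogen, with an isocyanate group on C5. C5 now bears N2, the amino group, the ring nitrogen and C1. N2 links C5 to C8, and C8 bears only N2 and its oxygen, each by a double bond. C1 bears its two hydroxyl groups, the ring nitrogen and C5.

On geometries from B3LYP-D3(BJ)/def2-SVP throughout: electronic energies in the gas phase, with barriers from the minimum at the reactant end of the path. At M06-2X/def2-TZVP this step's barrier is 78.4 kcal/mol, at ωB97M-V/def2-TZVP 80.0 kcal/mol: a move by +1.6 kcal/mol. Over 135 steps of the class, computed alike, that change has a median of +0.7 kcal/mol; its middle eight tenths run from -1.7 kcal/mol to +2.5 kcal/mol: this step lies inside that span. The barrier at M06-2X/def2-TZVP with the class's median added came within 2.4 kcal/mol of the barrier at ωB97M-V/def2-TZVP in eight of ten or more of these steps: allow for as much on a next step of the class. This step's own sum, 79.1 kcal/mol, misses its barrier at ωB97M-V/def2-TZVP by 0.9 kcal/mol: within the allowance; without the median added the miss is 1.6 kcal/mol; this step is itself among the 135 steps counted.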